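`COC(OC)[C:2](C(OC)OC)=[O+:8][O-:7].[OH2:9]>>COC(OC)[C:2](C(OC)OC)([O:8][OH:7])[OH:9]`

`Fc1cccc([C:2](c2cccc(F)c2)=[O+:8][O-:7])c1.[OH2:9]>>Fc1cccc([C:2](c2cccc(F)c2)([O:8][OH:7])[OH:9])c1`

The pair shown is made of two reactions of a single class: from left to right as drawn, an addition of the O-H bond of a single water or alcohol molecule across a carbonyl oxide, computed in the gas phase each time.

One thing separates the two drawings: the dimethoxymethyl member carries two dimethoxymethyl groups on C2, and the 3-fluorophenyl member carries two 3-fluorophenyl groups in the same place. In each member the left-hand side is two separate molecules. One is the carbonyl oxide, with C2 double-bonded to O8, a positive charge on O8 and a negative charge on O7. The other is a water molecule, which holds O9 and H9. The right-hand side is one neutral molecule. C2-O9 forms, which puts a hydroxyl group on C2. O7-H9 forms, which leaves a hydroperoxy group on C2: O8 is joined to C2, O7 to O8, and the former H9 to O7. O9-H9 breaks. C2-O8 drops to a single bond, and both formal charges are gone. C2 has three neighbours on the left-hand side and four on the right-hand side.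

The changed groups stand directly on C2, an atom whose bonds change, on both sides of each reaction. In the dimethoxymethyl member, the group's central carbon, which bears two methoxy groups, is the atom joined to C2. In the 3-fluorophenyl member, a ring carbon is joined to C2, and the fluorine stands further off, with one ring carbon between that atom and the carbon that bears it.

The reaction energies compared come from the single level B3LYP-D3(BJ)/def2-SVP, for the gas phase; either member's reaction energy is a difference between the separate, relaxed molecules of the two sides: right-hand side less left-hand side; the structures of reactants and products were optimised once, at B3LYP-D3(BJ)/def2-SVP, and their harmonic frequencies come from that level too; a difference of 1.0 kcal/mol or less is too close to call; above that, the lower reaction energy is the more negative or less positive one; the conditions behind a free energy are an ideal gas at 1 atm for each molecule, and 298.15 K; a product that is one molecule has less free motion than the two reactants had, and only the free energy counts that loss of entropy.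

In electronic energy the dimethoxymethyl member shows a reaction energy of -56.8 kcal/mol, the 3-fluorophenyl member one of -41.6 kcal/mol; the difference comes to 15.2 kcal/mol, and the lower value belongs to the dimethoxymethyl member.

The dimethoxymethyl member has a reaction energy of -41.5 kcal/mol in free energy, the 3-fluorophenyl member one of -28.7 kcal/mol; the two differ by 12.8 kcal/mol, with the dimethoxymethyl member the lower.

The 3-fluorophenyl member's reaction energy less the dimethoxymethyl member's equals the energy of an exchange on paper, in which the 3-fluorophenyl member's reaction runs forwards and the dimethoxymethyl member's backwards.

The step from electronic energy to free energy changes the reaction energy of the dimethoxymethyl member by +15.3 kcal/mol and that of the 3-fluorophenyl member by +12.9 kcal/mol: the difference goes from +15.2 kcal/mol to +12.8 kcal/mol, a change of 2.4 kcal/mol.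

Within the class (132 counted pairs from 95 reactions), a reaction energy shifts by 15.4 kcal/mol in the median, a difference by 0.7 kcal/mol (sizes only); eight in ten differences change by 1.6 kcal/mol at most; ranking is possible in electronic energy for 87 pairs: in free energy the ranking comes out the same in 79, opposite in 1, too close to call in 7; that count includes this pair.

For a pair of the class that was not counted, the difference in free energy can be put equal to the one in electronic energy, a rule that is off by 1.6 kcal/mol or less eight times out of ten; in 79 of the 87 ranked pairs the lower member stays the same; one reaction energy alone shifts by 15.4 kcal/mol in the median, at least double the 0.7 kcal/mol of a difference; whether the harmonic treatment is right in itself, these counts do not say.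

Held against that rule, this pair's difference changes by 2.4 kcal/mol, outside the rule's 1.6 kcal/mol; in electronic energy as in free energy, the lower reaction energy belongs to the dimethoxymethyl member.

How often such an estimate holds was counted on some computed cases of the class; for further cases it may hold less often.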